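Which bonds have to be made and broken in `C[C:7]1=[C:4](C)[C@@H:8](Br)[C:1]1=O>>C[C:7](/[C:4](C)=[CH:8]/Br)=[C:1]=O`? As drawn, from left to right, this step is an electrocyclic ring opening of a cyclobutenone to a vinylketene. You break one bond, C1-C8, and you make none between atoms that stood apart. What is the reactant, then? It is a four-membered ring of C1, C7, C4 and C8, with a carbonyl oxygen on C1 and a double bond between C7 and C4. What sits on the ring? C7 and C4 each carry a methyl group, and C8, a stereocentre, carries bromine and one hydrogen. What do you get? An open chain. C1-C7 rises to a double bond, and C1, with its oxygen, now has two double bonds in the ketene unit. C7-C4 drops to a single bond. C4-C8 rises to a double bond, and across it the bromine stands trans to C7 as drawn. As its zero a barrier has the reactant at its lowest located minimum; the geometries are those optimised in the gas phase, and a solvent model enters by single-point energies on them; all barriers rest on electronic energies from B3LYP-D3(BJ)/def2-SVP. In the gas phase this step's barrier is 26.3 kcal/mol; in a conductor-like polarizable continuum model of toluene it is 27.3 kcal/mol, a shift of +1.0 kcal/mol with the change of medium. Among the steps counted for the class, 919 in all, eight of ten shifts lie from +0.3 kcal/mol to +1.1 kcal/mol, around a median of +0.8 kcal/mol; this step, itself counted, lies within that span. Should a further step of the class come up, to get the barrier in the conductor-like model of toluene, add 0.8 kcal/mol to the one in the gas phase; the margin on that is 0.5 kcal/mol, the span's greatest distance from the median; the margin is as wide as the shift scatters in the class and says nothing of a model's accuracy; the margin of this class is larger than half of its median shift (0.5 kcal/mol against 0.8 kcal/mol): in eight of ten counted steps the barrier shifts the same way, by +0.3 kcal/mol at one end and +1.1 kcal/mol at the other. For the step at hand, 26.3 kcal/mol plus 0.8 kcal/mol gives 27.1 kcal/mol, and the calculation in the conductor-like model of toluene has 27.3 kcal/mol, a distance of 0.2 kcal/mol, inside the margin; the barrier in the gas phase, left as it is, lies 1.0 kcal/mol from the value computed in the conductor-like model of toluene.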